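Let us begin at the board with the frontier orbitals of the two molecules, and give them their names: partner A is `C[C:7]#[N+:8][S-:4]`, which bears S4, C7 and N8, and partner B is `FC(F)(F)/[N:6]=[CH:1]/c1ccccc1`, which bears C1 and N6. For partner A we have the HOMO of partner A at -5.7 eV at B3LYP-D3(BJ)/def2-SVP and the LUMO of partner A at -0.2 eV at B3LYP-D3(BJ)/def2-SVP. For partner B we have the HOMO of partner B at -7.4 eV at B3LYP-D3(BJ)/def2-SVP and the LUMO of partner B at -2.2 eV at B3LYP-D3(BJ)/def2-SVP. Which way do electrons go once the two molecules meet? We pair the orbitals across the partners: the gap from the HOMO of partner A to the LUMO of partner B at B3LYP-D3(BJ)/def2-SVP, 3.5 eV, is smaller than the gap from the HOMO of partner B to the LUMO of partner A at B3LYP-D3(BJ)/def2-SVP, 7.2 eV.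

Now we write out the whole step: `C[C:7]#[N+:8][S-:4].FC(F)(F)/[N:6]=[CH:1]/c1ccccc1>>C[C:7]1=[N:8][S:4][C@@H:1](c2ccccc2)[N:6]1C(F)(F)F`. As drawn, from left to right, this step is a 1,3-dipolar cycloaddition of a nitrile sulfide to an imine.

What do the drawn structures ask of us? In partner A, C7 carries a methyl group and is triply bonded to N8, and N8 is bonded to S4. The formal positive charge stands on N8 and the formal negative charge on S4. In partner B, C1 carries a phenyl ring and a hydrogen and is double-bonded to N6, and N6 carries the trifluoromethyl group. Two bonds form: C7-N6 and S4-C1. The N6-C1 bond drops to a single bond, and C7-N8 is drawn triple on the left and double on the right. The new ring in the product has five members. How long are the new bonds at the saddle point? How far has each one come? And where on the path does that saddle point lie?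

We fix our terms: by bond order is meant the Wiberg bond order in the IAO basis, by charge the IAO charge, at B3LYP-D3(BJ)/def2-SVP. The optimised saddle point has lengths of 2.06 Å for C7-N6 and 2.61 Å for S4-C1 at the transition state. Next to these we set C7-N6 measuring 1.41 Å at the product end of the path and S4-C1 measuring 1.87 Å. Turning to bond orders, the bond order of C7-N6 at the transition state, 0.33, and that of S4-C1, 0.32, are about the same. As a share of the whole change, C7-N6 has made 31% of its change in bond order at the transition state, and S4-C1 has made 34% of its change in bond order. The calculation also assigns a synchronicity of 0.95 at the transition state.

What of the two bonds that were multiple at the start? Here the structure has a C7-N8 bond order of 2.20 at the transition state and an N6-C1 bond order of 1.48.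

Where does all this place the saddle point? The two forming bonds have made 33% of their change in bond order on average, and the transition state is early.

Back to our opening question: which partner gives electrons? Partner A has given up 0.10 e of charge at the transition state, and partner B has taken up 0.10 e of charge at the transition state. On the sulfur end of partner A we compare a charge of -0.15 e on S4 at the reactant end of the path with a charge of 0.00 e on S4 at the transition state.

How high is the climb to this point? Unless something else is named, an energy here is an electronic energy with zero-point energy at ωB97M-V/def2-TZVP on geometries from B3LYP-D3(BJ)/def2-SVP in the gas phase, and a barrier is counted from the separated molecules. The calculation gives a barrier in electronic energy with zero-point energy above the separated molecules at ωB97M-V/def2-TZVP//B3LYP-D3(BJ)/def2-SVP in the gas phase that comes to 4.4 kcal/mol. And where does the step end? It closes with a -37.9 kcal/mol reaction energy in electronic energy with zero-point energy between the separate, relaxed molecules of the two sides at ωB97M-V/def2-TZVP//B3LYP-D3(BJ)/def2-SVP in the gas phase.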